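I look at the drawing before anything else: `c1ccc([C:3]#[N+:1][S-:2])cc1.CCCC[C:7]#[CH:6]>>CCCC[c:7]1[c:3](-c2ccccc2)[n:1][s:2][cH:6]1`. C3 carries the phenyl ring and is joined by a triple bond to N1. N1 holds S2. N1 has the positive formal charge and S2 has the negative one. In the alkyne, C7 carries the butyl chain and C6 carries a single hydrogen. As drawn, from left to right, this step is a 1,3-dipolar cycloaddition of a nitrile sulfide to an alkyne. The product carries a five-membered ring. C3-C7 forms. S2-C6 forms. That puts the phenyl ring and the butyl chain on neighbouring ring atoms, and the hydrogen stays on C6, beside S2.

Now the open points. How high is the saddle point between these two ends? Which energy do I mean when I say barrier? How far does the number move when I change the kind of energy, and how far when I change the level? I keep one saddle point throughout and change one thing at a time.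

I settle my convention now. Here the level is ωB97M-V/def2-TZVP//B3LYP-D3(BJ)/def2-SVP in the gas phase, energies are told in electronic energy and a barrier is measured from the separated molecules, save where something else is named. For this starting point the calculation gives a barrier of 12.3 kcal/mol at ωB97M-V/def2-TZVP//B3LYP-D3(BJ)/def2-SVP in the gas phase, in electronic energy, above the separated molecules.

Kinds of energy come next, in order. Zero-point energy is the first stop, and with it I have a barrier of 13.1 kcal/mol at ωB97M-V/def2-TZVP//B3LYP-D3(BJ)/def2-SVP in the gas phase, in electronic energy with zero-point energy, above the separated molecules. At B3LYP-D3(BJ)/def2-SVP in the gas phase, electronic energy with zero-point energy in place of electronic energy moves the barrier, counted from the separated molecules, by 0.8 kcal/mol: the two values count as about the same. Enthalpy is my next stop, where I find a barrier of 12.8 kcal/mol at ωB97M-V/def2-TZVP//B3LYP-D3(BJ)/def2-SVP in the gas phase, in enthalpy, above the separated molecules. At B3LYP-D3(BJ)/def2-SVP in the gas phase, enthalpy in place of electronic energy moves the barrier, counted from the separated molecules, by 0.5 kcal/mol: the two values count as about the same. Free energy is the third stop, and here the calculation yields a barrier of 25.6 kcal/mol at ωB97M-V/def2-TZVP//B3LYP-D3(BJ)/def2-SVP in the gas phase, in free energy (harmonic, 1 atm), above the separated molecules. At B3LYP-D3(BJ)/def2-SVP in the gas phase, free energy (harmonic, 1 atm) in place of electronic energy raises the barrier, counted from the separated molecules, by 13.3 kcal/mol. I swap the treatment of the low modes, and that leaves a barrier of 26.6 kcal/mol at ωB97M-V/def2-TZVP//B3LYP-D3(BJ)/def2-SVP in the gas phase, in free energy (low modes after Grimme, 1 atm), above the separated molecules.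

One choice remains. The standard state is the reference concentration of each dissolved species, and a free energy belongs to the concentration chosen. I change it and return to the harmonic modes, which gives a barrier of 23.7 kcal/mol at ωB97M-V/def2-TZVP//B3LYP-D3(BJ)/def2-SVP in the gas phase, in free energy (harmonic, 1 M), above the separated molecules. The other treatment of the low modes then gives a barrier of 24.7 kcal/mol at ωB97M-V/def2-TZVP//B3LYP-D3(BJ)/def2-SVP in the gas phase, in free energy (low modes after Grimme, 1 M), above the separated molecules.

Now the level. How far does the number move with the method alone? Keeping the structures of the saddle point and of the minima on both sides as B3LYP-D3(BJ)/def2-SVP gave them, the barrier in electronic energy above the separated molecules in the gas phase is 8.4 kcal/mol at B3LYP-D3(BJ)/def2-SVP, 11.0 kcal/mol at B3LYP-D3(BJ)/def2-TZVP, 10.1 kcal/mol at PBE0-D3(BJ)/def2-TZVP, 11.4 kcal/mol at ωB97X-D/def2-SVP and 12.3 kcal/mol at ωB97M-V/def2-TZVP. I take the shifts one at a time. First, going from B3LYP-D3(BJ)/def2-SVP to B3LYP-D3(BJ)/def2-TZVP//B3LYP-D3(BJ)/def2-SVP, in electronic energy in the gas phase, raises the barrier, counted from the separated molecules, by 2.6 kcal/mol. Next, going from B3LYP-D3(BJ)/def2-SVP to PBE0-D3(BJ)/def2-TZVP//B3LYP-D3(BJ)/def2-SVP, in electronic energy in the gas phase, raises the barrier, counted from the separated molecules, by 1.7 kcal/mol. Then, going from B3LYP-D3(BJ)/def2-SVP to ωB97X-D/def2-SVP//B3LYP-D3(BJ)/def2-SVP, in electronic energy in the gas phase, raises the barrier, counted from the separated molecules, by 3.0 kcal/mol.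

Where does the step lead once the ring has closed? The step shows a reaction energy of -77.2 kcal/mol at ωB97M-V/def2-TZVP//B3LYP-D3(BJ)/def2-SVP in the gas phase, in electronic energy, between the minima at the two ends of the path. It also shows a reaction energy of -68.8 kcal/mol at B3LYP-D3(BJ)/def2-SVP in the gas phase, in electronic energy, between the minima at the two ends of the path.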